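Notes to self, for later. The reactant `C[N:1]([CH:3]=O)[CH:4]=O` has three groups on N1: a methyl group and two formyl groups, one through C3 and one through C4. There is no hydrogen on N1. Each formyl carbon has a double bond to its own oxygen and one hydrogen, and as drawn the two formyl groups are the same; the labels are what tell them apart. The hydrogen on C4 is H4. The hydrogen on C3 has no label and stays where it is. The step as drawn is `C[N:1]([CH:3]=O)[CH:4]=O>>C[N:1]=[C:4]=O.O=[CH2:3]`. Its class: steps of two public data sets, computed anew, in which bonds between the same elements form, break and change their order in the same pattern.

One open-chain molecule gives two molecules here. Take H4: the C4-H4 bond breaks and the C3-H4 bond forms, with H4 passing from one formyl carbon to the other. The N1-C3 bond breaks as well, and that is the bond that splits the molecule in two. N1-C4 rises to a double bond. At the saddle point N1, C3, H4 and C4 form a ring of four atoms. The methyl group on N1 and the two oxygens carry no bond that changes.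

What is new at the end: C4 bears double bonds to N1 and to its oxygen and has no hydrogen, which is the isocyanate group of methyl isocyanate, `CN=C=O`; C3, free of nitrogen, bears two hydrogens and its oxygen, which is formaldehyde, `C=O`.

Counted from the minimum at the reactant end of the path: electronic energies, gas phase, geometries from B3LYP-D3(BJ)/def2-SVP throughout. The barrier of this step: 72.5 kcal/mol at B3LYP/def2-SVP; 73.1 kcal/mol at B3LYP-D3(BJ)/def2-SVP; the move, +0.6 kcal/mol. Among the 86 steps of its class computed alike the median move is -0.3 kcal/mol; between -0.7 kcal/mol and +0.2 kcal/mol lie eight of ten: this step lies over the upper end of that span. Between B3LYP/def2-SVP and B3LYP-D3(BJ)/def2-SVP the class's median move is small, -0.3 kcal/mol: on a next step of this class computed alike it is the allowance that counts: 0.5 kcal/mol around the barrier at B3LYP/def2-SVP with the median added, as in eight of ten or more of these steps. For this step the sum is 72.2 kcal/mol and the barrier at B3LYP-D3(BJ)/def2-SVP 73.1 kcal/mol: 0.9 kcal/mol apart, outside the allowance; taken as it is, the barrier at B3LYP/def2-SVP misses that at B3LYP-D3(BJ)/def2-SVP by 0.6 kcal/mol; this step is itself among the 86 steps counted.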